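Student: In this drawing, which carbon of the cyclobutane ring is at its most negative at the transition state, of the three places along the path?

Tutor: Here is the reaction as drawn, a dimethylcyclobutane meeting methanimine: `CC1C[CH2:6][CH:4]1[CH3:3].[NH:1]=[CH2:5]>>CC(C[CH2:6][CH2:5][NH2:1])[CH:4]=[CH2:3]`. The four-membered ring opens and an open-chain amine with a vinyl end results. C5-C6 forms and N1-H3 forms; C6-C4 breaks and C3-H3 breaks. For the imine and the ring, the reactant end of the path is one complex in which the two partners lie side by side.

Reactant end of the path, transition state, product end: in that order, the named atoms' IAO charges, at B3LYP-D3(BJ)/def2-SVP, in e: C6 -0.24, -0.36, -0.25; C4 -0.08, -0.04, -0.12; C3 -0.38, -0.42, -0.30; H3 0.14, 0.21, 0.23; N1 -0.39, -0.43, -0.55; C5 -0.08, -0.10, -0.12.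

C6 is the ring methylene carbon next to the methyl-bearing ring carbon C4, and in the product it is bonded to the former imine carbon. In the calculation, C6 is more negative at the transition state than at either end of the path: by 0.12 e than at the reactant end, by 0.11 e than at the product end. For the cyclobutane and the imine as whole molecules, neither partner's net charge reaches 0.05 e at the transition state.

The Wiberg bond orders (IAO basis, at B3LYP-D3(BJ)/def2-SVP) of the bonds that change, again at the reactant end of the path, the transition state and the product end: C5-C6 0.00, 0.35, 0.99; N1-H3 0.01, 0.34, 0.92; C6-C4 0.99, 0.46, 0.00; C3-H3 0.95, 0.55, 0.00; C4-C3 1.03, 1.32, 1.97; C5-N1 2.04, 1.61, 1.04.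

C6-C4 is the ring bond between the methylene carbon and the neighbouring methine carbon, and C5-C6 is the new link from that methylene carbon to the imine carbon. Among the four, of the bonds that form or break, C6-C4, which breaks, has come furthest at the transition state, 54% of its change in bond order, and C5-C6, which forms, least, 35%. N1-H3 joins the imine nitrogen to a hydrogen of the methyl group on the ring. The transition state has a single imaginary frequency of 1041i cm-1; of the stretching of the four forming and breaking bonds in that mode N1-H3 makes up the largest share, 52%.

Reactant end of the path, transition state, product end: in that order, the sum of the Wiberg orders of the changing bonds that end at one atom: C6 (C5-C6 and C6-C4): 0.99, 0.81, 0.99, the transition state's the lowest of the three.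

Of every 100 named atoms, in the steps computed for this set as this one was, that have two or more changing bonds and are more negative at the transition state than at either end of the path, the sum of these bonds' orders is lowest at the transition state, by 0.10 or more against both ends, in 95, neither lowest nor highest by that much in 5, and highest in 0; C6 is one of the 95 with the lowest sum at the transition state.

For the ring of six reacting atoms that runs through C6 and N1, the computed climb is a barrier of 78.4 kcal/mol in electronic energy above the separated molecules at ωB97M-V/def2-TZVP//B3LYP-D3(BJ)/def2-SVP in the gas phase.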